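All the forecaster had to go on was the drawing and the list of bonds that change: no energy, no length and no charge from any calculation. The step as drawn is `CCOC(=O)/[C:2]([CH:7]=[O:8])=[C:5](\C)[CH3:6]>>CCOC(=O)/[C:2](=[CH:7]/[OH:8])[C:5](C)=[CH2:6]`. As drawn, from left to right, this step is a [1,5] sigmatropic shift of hydrogen from a methyl group, cis to the carbonyl group, to the oxygen of an enone or enal, giving a dienol.

Read the drawing from left to right. C2 carries the ester group and the aldehyde carbon C7, and a double bond joins C2 to C5. C5 carries two methyl groups, and one of them, C6, holds the hydrogen H6 that moves. In the product, the former H6 sits on O8. H6-C6 breaks and H6-O8 forms. C6-C5 rises to a double bond, C2-C7 rises to a double bond, C5-C2 drops to a single bond and C7-O8 drops to a single bond.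

The forecaster reasoned that the methyl hydrogen must be brought over to the oxygen while the carbon framework stays nearly planar. It reasoned that breaking a strong carbon-hydrogen bond would be only partly repaid by the oxygen-hydrogen bond at the transition state. The ester group on C2 was thought to help a little by stabilising the product. The forecaster concluded that these costs would outweigh that help in the barrier. The forecaster judged that the step would run uphill, since a carbonyl and a carbon-hydrogen bond would be traded for an oxygen-hydrogen bond, a less substituted alkene and an enol. The forecaster inferred that the transition state would be late. The forecaster pictured the carbon-hydrogen bond stretched past its normal length and expected the oxygen-hydrogen bond to be nearly formed.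

Now the calculation. It locates a transition state with a single imaginary frequency of 1648i cm-1, and the path has a single stage.

Take the carbon side of the moving hydrogen. The reactant has H6-C6 measuring 1.10 Å at the reactant end of the path, and the optimised transition state has H6-C6 measuring 1.37 Å at the transition state. The forecast of 1.40 Å for H6-C6 turned out 0.03 Å too long, which counts as a hit.

On the oxygen side, the product carries H6-O8 measuring 0.98 Å at the product end of the path, and the transition state has H6-O8 measuring 1.27 Å at the transition state. The forecast of 1.22 Å for H6-O8 turned out 0.05 Å too short, which counts as a hit. For the motion across the top of the path, of the stretching of the two forming and breaking bonds in the imaginary mode, H6-O8 makes up 54%.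

Next comes the question of how far each bond has travelled, and here bond orders are Wiberg bond orders in the IAO basis and charges are IAO charges, at B3LYP-D3(BJ)/def2-SVP. The two bonds to the moving hydrogen stand at a bond order of 0.40 for H6-O8 at the transition state and a bond order of 0.45 for H6-C6. The chain of heavy atoms shows a bond order of 1.40 for C6-C5, a bond order of 1.34 for C2-C7 and a bond order of 1.27 for C5-C2. The carbonyl end of the chain has a bond order of 1.48 for C7-O8. H6-O8 has made 49% of its change in bond order, and H6-C6 has made 54% of its change in bond order. The two forming and breaking bonds have made 52% of their change in bond order on average, with a synchronicity of 0.95 at the transition state. The blind forecast that the transition state would be late does not hold: this is a central transition state.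

The charges are worth a glance as well. The moving hydrogen goes from a charge of 0.17 e on H6 at the reactant end of the path to a charge of 0.27 e on H6 at the transition state. The oxygen reads a charge of -0.40 e on O8 at the reactant end of the path and a charge of -0.40 e on O8 at the transition state.

That leaves the energy, the number a chemist planning a reaction wants. The level is ωB97X-D/def2-TZVP//B3LYP-D3(BJ)/def2-SVP in the gas phase, the energies are given in free energy (harmonic, 1 M) and a barrier is counted from the minimum at the reactant end of the path, unless something else is named. The step comes out with a 6.1 kcal/mol reaction energy between the minima at the two ends of the path, in free energy (harmonic, 1 M) at ωB97X-D/def2-TZVP//B3LYP-D3(BJ)/def2-SVP in the gas phase. Two checks on the medium are available. At B3LYP-D3(BJ)/def2-SVP, in electronic energy, the SMD (solvation model based on density) continuum model of acetonitrile in place of the gas phase raises the barrier, counted from the reactant at its lowest located minimum, by 1.1 kcal/mol. At B3LYP-D3(BJ)/def2-SVP, in electronic energy, the SMD (solvation model based on density) continuum model of toluene in place of the gas phase moves the barrier, counted from the reactant at its lowest located minimum, by 0.6 kcal/mol: the two values count as about the same.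

Back in the gas phase, the height of the climb can be compared across methods: keeping the structures of the saddle point and of the minima on both sides as B3LYP-D3(BJ)/def2-SVP gave them, the barrier in free energy (harmonic, 1 M) above the minimum at the reactant end of the path in the gas phase is 20.7 kcal/mol at B3LYP-D3(BJ)/def2-SVP, 23.5 kcal/mol at M06-2X/6-311+G(d,p), 23.5 kcal/mol at ωB97M-V/def2-TZVP, 23.9 kcal/mol at ωB97X-D/6-311+G(d,p) and 23.5 kcal/mol at ωB97X-D/def2-TZVP. The blind forecast of 39.0 kcal/mol for the barrier in free energy (harmonic, 1 M) above the minimum at the reactant end of the path at ωB97X-D/def2-TZVP//B3LYP-D3(BJ)/def2-SVP in the gas phase turned out 15.5 kcal/mol too high.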